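Good morning, everyone; take the reaction as drawn and read off what is attached to each reacting atom: `CC(=O)c1ccc([C@H:7]2[CH2:9][C:3](=O)[O:6]2)cc1>>CC(=O)c1ccc([CH:7]=[CH2:9])cc1.O=[C:3]=[O:6]`.

What do you see on C7? It carries one hydrogen and a phenyl ring, and that ring has an acetyl group at the para position. C7 is also bonded to O6 and to C9, and it is a stereocentre in the reactant. What about its neighbour? C9 is a methylene group, with two hydrogens and no other substituent. C3 is a carbonyl carbon: it has a double bond to an oxygen that bears no label and single bonds to C9 and O6. O6 is the ring oxygen of the ester group, joined to C3 and C7.

How large is that ring? Count it and you get four members. Walk round it: C7 to C9, C9 to C3, C3 to O6, and O6 back to C7. This is a lactone, and all four of its ring bonds take part in the reaction.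

Now look at the right-hand side. What has become of the ring? It is gone, and two molecules stand in its place. C9-C3 breaks and C7-O6 breaks, and these two bonds share no atom. C9-C7 rises to a double bond, and C7 and C9 are now a vinyl group on the phenyl ring. O6-C3 rises to a double bond, and C3 departs with both its oxygens as carbon dioxide. C7 is no stereocentre in the product. The acetyl group and the phenyl ring are drawn alike on both sides.

How high is the saddle point between these two sides?

Each number in a solvent rests on single points at the gas-phase geometries, in electronic energy at B3LYP-D3(BJ)/def2-SVP, and is set against the gas phase; the barrier is counted from the minimum at the reactant end of the path; up to 0.5 kcal/mol counts as about the same. For this cleavage of the lactone ring, the calculation gives a barrier of 33.3 kcal/mol in the gas phase. In acetonitrile the conductor-like model lowers the barrier by 5.2 kcal/mol and SMD lowers it by 4.7 kcal/mol. In toluene the conductor-like model lowers the barrier by 2.7 kcal/mol and SMD lowers it by 2.2 kcal/mol. In the conductor-like model the barrier comes out 2.5 kcal/mol lower in acetonitrile than in toluene. Charges are IAO charges. The labelled atoms are the ring atoms C7, C9, C3 and O6 of the lactone as drawn: C9-C3 and C7-O6 break, while C9-C7 and O6-C3 each rise to a double bond. The labelled atoms bear 0.20 e more charge, whatever its sign, at the transition state than at the reactant end of the path. In every 100 steps computed alike whose labelled atoms bear over 0.10 e more charge, signs aside, at the transition state, acetonitrile in the conductor-like model lowers the barrier in 71, raises it in 9 and leaves it about the same in 20: this step belongs to the 71 with the lower barrier; in SMD acetonitrile lowers this step's barrier. This step's gas-phase barrier is better taken from ωB97M-V/def2-TZVP, which on the same geometries gives 40.3 kcal/mol.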